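When I look at a new ring synthesis, I begin with what sits on the reacting atoms, so here is the whole change: `Fc1ccc([C:5]#[N+:7][S-:2])cc1.C[C:9]#[C:1]Br>>C[c:9]1[c:5](-c2ccc(F)cc2)[n:7][s:2][c:1]1Br`. On the left stands `Fc1ccc([C:5]#[N+:7][S-:2])cc1`, a nitrile sulfide. Its chain runs from C5 through N7 to S2. C5 carries a para-fluorophenyl group, C5-N7 is drawn as a triple bond, and S2 is bonded to N7 alone. As drawn, N7 bears a formal plus charge and S2 a formal minus charge. The other reactant, `C[C:9]#[C:1]Br`, is a short alkyne with C9-C1 as its triple bond. A methyl group sits on C9 and a bromine on C1, so each alkyne carbon holds one substituent and the two ends are told apart by those groups.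

Now read across to the product, `C[c:9]1[c:5](-c2ccc(F)cc2)[n:7][s:2][c:1]1Br`. It is an isothiazole, a five-membered ring of three carbons, one nitrogen and one sulfur. Walking round it, C5 is bonded to C9, C9 to C1, C1 to S2, S2 to N7, and N7 back to C5. Two new bonds close the ring: C5-C9 forms and S2-C1 forms. The carbon with the methyl group therefore ends up beside the carbon with the aryl group, and the carbon with the bromine ends up beside sulfur. The nitrogen-sulfur link stays in place. The formal charges on N7 and S2 are gone from the product as drawn. The fluorine, the phenyl ring, the methyl group and the bromine are carried along unchanged. Every atom of both reactants ends up in the product, so this is a pure addition.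

Energies are electronic, at B3LYP-D3(BJ)/def2-SVP; the barrier is counted from the complex of the two partners; each number in a solvent rests on single points at the gas-phase geometries and is set against the gas phase; 0.5 kcal/mol or less counts as about the same. The calculation finds a barrier of 17.9 kcal/mol in the gas phase for this step. With the conductor-like model, acetonitrile raises the barrier by 1.0 kcal/mol; toluene raises it by 0.5 kcal/mol: the second counts as about the same as in the gas phase. With SMD, acetonitrile raises the barrier by 1.1 kcal/mol; toluene raises it by 0.7 kcal/mol. For each solvent the two continuum models, the conductor-like one and SMD, give barriers within 0.5 kcal/mol of each other. The two ends of this step are the structures drawn above, with the bromine on C1 and the methyl group on C9. The charges are IAO charges. The labelled atoms are the carbon C5 that holds the aryl group, N7 and S2 of the nitrile sulfide, and the alkyne carbons C9 and C1; at them C5-C9 and S2-C1 form, and C5-N7 and C9-C1 go from triple bonds to ring bonds. The labelled atoms bear about as much charge, whatever its sign, at the transition state as at the reactant end of the path. Take 100 steps computed alike whose labelled atoms bear about as much charge, signs aside, at the transition state: acetonitrile in the conductor-like model lowers the barrier in 48 of them, leaves it about the same in 35 and raises it in 17; this step is among the 17 with the higher barrier; in SMD acetonitrile raises this step's barrier.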